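Question: which bonds change when this hydroxy amide splits into ethene and carbamic acid, and what barrier does that step carry? The reacting atoms carry an amide group at one end of a two-carbon chain and a hydroxyl group at the other: `N[C:5](=O)[CH2:4][CH2:8][OH:1]>>[CH2:8]=[CH2:4].N[C:5](=O)[OH:1]`. In this step a carbon-oxygen bond forms, a carbon-carbon bond breaks, a carbon-oxygen bond breaks and a carbon-carbon single bond becomes a double bond; the steps of its class, steps that start from one molecule, taken from two public data sets and computed anew, all share this pattern of bonds between the same elements. In the steps of one class the same bonds change and the same ones share an atom; the members have at most 10 non-hydrogen atoms. The reactant is a primary amide with two methylene carbons between its carbonyl carbon and its hydroxyl group. C5 is the carbonyl carbon: it bears the amide nitrogen and the carbonyl oxygen, and it is bonded to C4. C4 is the methylene carbon beside the carbonyl group, and it is bonded to C8. C8 is the methylene carbon that bears the hydroxyl oxygen O1. In this step O1 is the atom that changes partners: C8-O1 breaks and C5-O1 is the new bond. C4-C5 breaks, which parts the chain from the amide carbon. C8-C4 rises to a double bond. At the saddle point, the reacting atoms C5, C4, C8 and O1 form a ring of four atoms. Two molecules emerge: ethene, with its two methylene ends C8 and C4, and carbamic acid, in which C5 now bears the nitrogen, the carbonyl oxygen and the hydroxyl oxygen O1. Both barriers are electronic energies in the gas phase, counted from the minimum at the reactant end of the path, on geometries from B3LYP-D3(BJ)/def2-SVP. This step's barrier reads 77.6 kcal/mol at B3LYP-D3(BJ)/def2-SVP and 78.8 kcal/mol at ωB97M-V/def2-TZVP, a move by +1.2 kcal/mol. The class's own record, 343 steps computed alike: a median move of +3.6 kcal/mol, eight of ten from +0.9 kcal/mol to +6.6 kcal/mol: this step lies inside that span. Take the barrier at B3LYP-D3(BJ)/def2-SVP of a next step computed alike and add the median of its class; the barrier at ωB97M-V/def2-TZVP should lie within 3.0 kcal/mol of that: in the class itself that held for eight of ten or more of the steps. Taken as it is, this step's barrier at B3LYP-D3(BJ)/def2-SVP misses the one at ωB97M-V/def2-TZVP by 1.2 kcal/mol; once the median is added the distance is 2.4 kcal/mol (the sum: 81.2 kcal/mol): within the allowance; here the barrier at B3LYP-D3(BJ)/def2-SVP taken as it is lies nearer than the sum. This step belongs to the 343 steps counted.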